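`C[C:5](=[O:2])/[C:6](O)=[CH:3]/N`

I start with the ring. Four atoms carry every change here: O2, C5, C6 and C3. In the reactant `C[C:5](=[O:2])/[C:6](O)=[CH:3]/N` they make an open chain. O2 is doubly bonded to C5. C5 also bears a methyl group and is singly bonded to C6. C6 bears a hydroxyl group and is doubly bonded to C3. C3 bears one hydrogen and an amino group. The two ends of the chain, O2 and C3, are not bonded.

In the product `C[C:5]1=[C:6](O)[C@@H:3](N)[O:2]1` the chain is closed, and the drawn molecule holds a ring of four atoms. I go through the bonds one at a time. C3-O2 forms. C6-C3 drops to a single bond. C6-C5 rises to a double bond. C5-O2 drops to a single bond. One bond forms, none breaks, and three change their order. C3 ends with four single bonds and becomes a stereocentre. At the saddle point the reacting atoms form a ring of four atoms as well.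

Now my questions. How long is C3-O2 at the start of the stretch in which the bonds change, and what is the energy there? Where on that stretch does the transition state lie? Do the four bonds change in one go or in separate phases? How high is the barrier?

I need conventions before I take any number. For the energies, the level is B3LYP-D3(BJ)/def2-SVP in the gas phase and the energies are given in electronic energy, unless something else is named; a barrier is counted from the minimum at the reactant end of the path. For the electronic bookkeeping, the charges are IAO charges and the bond orders are of Wiberg's kind, in the IAO basis.

I begin at the reactant end of the stretch and look at the gap between the chain ends O2 and C3. In the calculation, 2% into the stretch of the path in which the bonds change, the electronic energy at B3LYP-D3(BJ)/def2-SVP in the gas phase stands at 30.7 kcal/mol above the minimum at the reactant end of the path; C3-O2 is 2.34 Å long (bond order 0.11).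

Next I ask about the sequence of the changes. On that, along the path the bonds change in one stage. I keep C3-O2 as my marker, the only bond that is new.

Where is the top? The computed path says that the transition state lies at 51% of the stretch of the path in which the bonds change. I go to that place and look at the same gap between O2 and C3. There, 51% into the stretch of the path in which the bonds change, the electronic energy at B3LYP-D3(BJ)/def2-SVP in the gas phase stands at 42.0 kcal/mol above the minimum at the reactant end of the path; C3-O2 is 1.96 Å long (bond order 0.44).

How does that position rate? As the calculation has it, judged by how far the bond changes have come, the transition state is central. For the marker bond itself, C3-O2 reaches half of its change at 52% of the stretch of the path in which the bonds change.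

What remains is the height of the climb. The path's own level yields a barrier of 42.0 kcal/mol in electronic energy above the minimum at the reactant end of the path at B3LYP-D3(BJ)/def2-SVP in the gas phase. On the same geometries, a second level puts beside it a barrier of 40.4 kcal/mol in electronic energy above the minimum at the reactant end of the path at ωB97M-V/def2-TZVP//B3LYP-D3(BJ)/def2-SVP in the gas phase.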